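Student: What happens to the atoms in this step, `[N-:8]=[N+:7]=[O:9].CC(=O)O[C:1]1=[CH:6]CCC1>>CC(=O)O[C@:1]12CCC[C@H:6]1[N:8]=[N:7][O:9]2`?

Tutor: Begin with the ring of atoms in which the bonds change: it has five members, O9, N7, N8, C6 and C1. The step drawn here, read from left to right, is a 1,3-dipolar cycloaddition of nitrous oxide to an alkene.

The three-atom partner, `[N-:8]=[N+:7]=[O:9]`, is a chain with N7 in the middle, bearing the positive formal charge, and with N8 at one end, bearing the negative one; O9 stands at the other end. The second partner, `CC(=O)O[C:1]1=[CH:6]CCC1`, is a carbon ring of five atoms whose one double bond joins C1 and C6. C1 bears the acetate ester group through an oxygen atom, and C6 bears one hydrogen.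

The product side holds one molecule, `CC(=O)O[C@:1]12CCC[C@H:6]1[N:8]=[N:7][O:9]2`, with two rings that share the C1-C6 bond: the original carbon ring and a new ring of five atoms. The new bonds are O9-C1 and N8-C6. C1-C6 drops to a single bond, and O9-N7 drops to a single bond. The formal charges on N7 and N8 are gone from the drawing. C1 and C6 are both drawn as stereocentres in the product.

Energies, geometries and harmonic frequencies alike come from B3LYP-D3(BJ)/def2-SVP, gas phase; both reaction energies are differences between the separate, relaxed molecules of the two sides, product side less reactant side; throughout this class two molecules become one. For this step the calculation gives a reaction energy of -15.1 kcal/mol in electronic energy and of -12.1 kcal/mol with zero-point energy: its correction is +3.0 kcal/mol. Zero-point energy is what vibrations hold even at absolute zero; one molecule made from two has more vibrations than the two had together. Whatever the class, over 22,029 computed steps in which two molecules become one, the largest with 28 non-hydrogen atoms, the middle one of the corrections is +4.5 kcal/mol; four in five stay between +3.4 kcal/mol and +5.6 kcal/mol; for a step whose class is not counted, that gives: electronic reaction energy plus 4.5 kcal/mol, margin 1.1 kcal/mol. That margin comes from the classes counted, most of them cycloadditions, and holds less often outside them. +3.0 kcal/mol is the median correction of 152 counted steps of this one class; four in five of them lie from +2.5 kcal/mol to +3.4 kcal/mol; the step told here stands inside that range. To estimate the reaction energy with zero-point energy of a further step of this class, add 3.0 kcal/mol to its electronic reaction energy and allow 0.5 kcal/mol (how far that range reaches from its median); the margins told here describe the correction's spread, not the reaction energy's accuracy. Worked on this step, the rule by the count of molecules gives -10.6 kcal/mol; computed: -12.1 kcal/mol; 1.5 kcal/mol apart, outside the count's margin of 1.1 kcal/mol. The class's rule on this step: -15.1 kcal/mol plus 3.0 kcal/mol gives -12.1 kcal/mol, which is the computed value to the tenth; on this step the class's rule is the closer of the two.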